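`[CoH:4]<-1(<-[P:1](C)(C)C)(<-[CH2:2]=[CH:5]1Cn1c(n2c(ncc2cn1)COC)=O)(<-[C-]#[O+])<-[C-]#[O+]`

The hydrogen H4 sits on the cobalt atom Co4, and the terminal alkene C2-C5 sits on the same metal through both of its carbons. C5 carries a methylene tether to a ring nitrogen of a fused bicyclic heterocycle, and that heterocycle bears a ring carbonyl and a methoxymethyl group. The heterocycle stays unchanged across the step, and the drawing of the end form has C2 on Co4 and the former H4 on C5.

`[CoH:4]<-1(<-[P:1](C)(C)C)(<-[CH2:2]=[CH:5]1Cn1c(n2c(ncc2cn1)COC)=O)(<-[C-]#[O+])<-[C-]#[O+]>>[Co:4](<-[C-]#[O+])(<-[C-]#[O+])(<-[P:1](C)(C)C)[CH2:2][CH2:5]Cn1ncc2cnc(COC)n2c1=O`

As drawn, the step is an insertion of an alkene into a cobalt-hydrogen bond that gives the linear alkyl. An arrow in the drawing shows a ligand atom that lends electrons to the metal, and arrows from neighbouring carbons stand for one side-on hold. At the start Co4 holds trimethylphosphine and two carbon monoxide ligands. Behind coordinates and energies stands OrbMol v2, which is a neural network potential; OrbMol v2 was fitted to ωB97M-V/def2-TZVPD, and a small network trained at this level on similar steps corrected energies and geometries alike. C5-H4 forms, and Co4-H4 and Co4-C5 pass into an agostic contact.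

The forecaster was given the structures, the type of step, the method and a remark on the start, and no number. The forecaster read the form before the step as an electron-saturated cobalt hydride whose alkene lay out of line with Co4-H4, and it reasoned that the alkene had to turn about its own axis to bring C5 toward H4. It judged that this turn carried much of the barrier, as the turn weakened the electron donation from the metal into the alkene, a donation for which the carbonyl ligands already competed. It reasoned that the strongly donating phosphine partly offset this cost by enriching the metal, but that the phosphine lost its strong opposite partner as the hydrogen migrated, and it therefore expected a moderate saddle point rather than a tiny one. It held the migration itself to be easy on cobalt, as the small hydrogen moved with a nondirectional orbital, and it expected little electronic or steric effect from the unburdened end of the alkene or from the remote heterocycle on its tether. For the form after the step it expected an electron-deficient alkyl, helped by an agostic contact or by a weak contact from the pendant ring. It judged that the new carbon-hydrogen and cobalt-carbon bonds outweighed the lost saturation by only a little, and it pictured an agostic-like saddle point, with Co4-H4 only modestly stretched and C5-H4 still long.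

Values are gas-phase electronic energy, measured from the starting form. The calculation gave a 9.9 kcal/mol barrier and 7.4 kcal/mol for the reverse step. One starting conformer stands behind the barrier. For the barrier the forecast was 11.0 kcal/mol, 1.1 kcal/mol too high. The step ends 2.5 kcal/mol above its start. On the end minus the start the forecaster gave -3.0 kcal/mol, which is 5.5 kcal/mol too low. Electronic energies hold no zero-point energy, while a hydrogen moves in this step.

The geometry of the moving hydrogen comes next. C5-H4 goes from 1.60 Å at the transition state to 1.17 Å after the step. The guess of 1.70 Å for C5-H4 in the transition structure lay 0.10 Å too long. Co4-H4 passes from 1.46 Å before the step to 1.49 Å in the transition state and to 1.73 Å after the step. For Co4-H4 at the saddle point the forecast came to 1.53 Å, 0.04 Å too long. Co4-C5 reads 2.08 Å in the transition structure, against 2.07 Å before the step and 2.20 Å after the step. At the transition state Co4-C2 is 2.04 Å, after the step 1.95 Å, and before the step C5-C2 is 1.40 Å, at the saddle point 1.41 Å, after the step 1.50 Å. The angle C2-Co4-H4 is 85° at the saddle point, and the angle Co4-H4-C5 measures 85° in the transition state. The alkene starts turned across the bond from Co4 to H4 and has not fully lined up at the saddle point. At the start P1 stands opposite H4 on Co4, and at the end it stands beside H4. It is not drawn, but at the end H4 and C5 are still held by Co4, an agostic contact. The complex was treated as a singlet at all three points. Forms with the ligands rearranged were not computed. No other reactive group of the molecule was tested. Which carbon ends on cobalt was set by the drawing and not found by the calculation.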